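In `[CH2:4]=[CH:5][CH:8]=[O:6].C1CO[CH:3]=[CH:2]C1>>C1CO[C@H:3]2[O:6][CH:8]=[CH:5][CH2:4][C@H:2]2C1`, a carbonyl group stands next to a carbon-carbon double bond in the open-chain molecule, and a ring oxygen stands on one alkene carbon of the cyclic molecule.

As drawn, from left to right, this step is a hetero-Diels-Alder reaction of a heterodiene with an alkene.

The heterodiene is propenal, `[CH2:4]=[CH:5][CH:8]=[O:6]`: C4 is a terminal methylene end, double-bonded to C5, and C5 is joined by a single bond to C8, which carries one hydrogen and the double-bonded oxygen O6. The alkene is a cyclic enol ether, `[CH:2]1=[CH:3]OCCC1`, whose ring holds six atoms and whose double bond joins C2 to C3. C3 bears the ring oxygen and one hydrogen; C2 bears a ring methylene group and one hydrogen. Two bonds form: C4-C2 joins the methylene end of the heterodiene to the alkene carbon beside the ring methylene, and O6-C3 joins the carbonyl oxygen to the alkene carbon that bears the ring oxygen. C2-C3 drops to a single bond, C4-C5 drops to a single bond, and C8-O6 drops to a single bond. C5-C8 rises to a double bond. In the product, a new ring shares C2-C3 with the ring of the enol ether; C3 now bears two oxygen atoms, and C2 bears C4, and both are stereocentres as drawn.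

The two barriers told here count from the separated molecules; in this class two molecules meet at the saddle point; all at B3LYP-D3(BJ)/def2-SVP, geometries and harmonic frequencies too, as ideal gases at 298.15 K and 1 atm each. The Gibbs free energy of activation is the electronic barrier plus the changes in zero-point energy and thermal enthalpy, plus the entropy term, which is minus the temperature times the change in entropy. +14.4 kcal/mol: that is the correction of this step, whose barrier is 17.0 kcal/mol in electronic energy and 31.4 kcal/mol in free energy. By itself the entropy term is +13.3 kcal/mol: two molecules that moved freely are one unit at the saddle point, and that motion is now vibration. Four in five of 153 counted steps of the class show a correction from +13.8 kcal/mol to +15.5 kcal/mol, median +14.6 kcal/mol; this step's correction lies inside that range. A margin of 0.9 kcal/mol around the electronic barrier plus 14.6 kcal/mol took in at least four in five of these steps: keep it for a further step. The rule's answer for this step is 31.6 kcal/mol, the calculated barrier 31.4 kcal/mol; they part by 0.2 kcal/mol: inside the margin.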